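The forecaster reasoned that a hydrazino nitrogen moving from one carbon to its neighbour while a carbonyl oxygen closes a small ring with no outside partner should be costly. What do the drawings say? In `C=[C:3]([C:8](O)=[O:4])[NH:1]N` the nitrogen N1 is bonded to C3, the carbon that also carries the terminal methylene group and the carboxyl carbon C8. In `C=[C:3]1[O:4][C@:8]1(O)[NH:1]N` N1 is bonded to C8, and O4 bridges C3 and C8 in a three-membered ring that keeps the exocyclic double bond. Read off the structures, N1-C3 breaks. N1-C8 forms. C3-O4 forms. The carbonyl bond C8-O4 drops to a single bond.

The forecaster argued that the link between N1 and the alkene would be given up and that the carbonyl double bond would go with it. It reasoned that the oxygen should be a reluctant partner for C3. The forecaster thought that the methylene group would lend no support to C3 and that the hydroxyl group on C8 would help only weakly. On all this the forecaster expected a very high barrier. The forecaster pictured the oxygen already close to C3 at the saddle point, because ring closure would have to be advanced for the small ring to keep its shape. It expected the departing nitrogen to be stretched away from C3 while bridging toward C8. The forecaster judged that the product should lie well above the reactant and that the transition state should therefore come late.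

What has to be known before any of this can be weighed? The geometry, to begin with. The reacting atoms N1, C3, C8 and O4 form a ring of four atoms at the transition state, and each side of it can be asked about in turn. How long is the bond that has to go when the path sets out? The optimised reactant minimum has N1-C3 at 1.39 Å at the reactant end of the path. Where does the nitrogen stand at the top? There the calculation finds N1-C3 at 2.20 Å at the transition state. The forecast of 1.95 Å for N1-C3 was 0.25 Å too short. And the oxygen, how close has it come? The saddle point shows C3-O4 at 2.19 Å. For this contact, the forecast of 1.85 Å for C3-O4 was 0.34 Å too short. The end point of that closure is C3-O4 at 1.36 Å at the product end of the path. The remaining new bond needs the same two readings: the computed structures have N1-C8 at 1.50 Å at the transition state, against N1-C8 at 1.41 Å at the product end of the path.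

Distances alone do not tell how much bonding is present, and a second measure is needed. On its definition: the bond orders are of Wiberg's kind, in the IAO basis and the charges are IAO charges, at B3LYP-D3(BJ)/def2-SVP. By that measure the saddle point carries N1-C8 with a bond order of 0.82 at the transition state and C3-O4 with a bond order of 0.33. The bond being given up appears as N1-C3 with a bond order of 0.34, and the former carbonyl as C8-O4 with a bond order of 1.24. How far along is each change? N1-C8 has made 80% of its change in bond order, and N1-C3 has made 70% of its change in bond order. C3-O4 has made 28% of its change in bond order. On the sequence, along the path N1-C8 changes before C3-O4, and along the path C3-O4 lags behind N1-C3. The path runs in one stage. What does the oxygen carry meanwhile? The analysis assigns O4 with a charge of -0.45 e at the reactant end of the path and O4 with a charge of -0.59 e at the transition state. Its target carbon has C3 with a charge of 0.04 e at the reactant end of the path and C3 with a charge of 0.16 e at the transition state. Averaging gives one figure for the place of the saddle point: the three forming and breaking bonds have made 59% of their change in bond order on average. As to that place, the blind forecast that the transition state would be late does not hold: the transition state is central.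

The energies remain, and a convention is needed to read them: unless something else is named, an energy here is an electronic energy at ωB97M-V/def2-TZVP on geometries from B3LYP-D3(BJ)/def2-SVP in the gas phase, and a barrier is counted from the minimum at the reactant end of the path. Where does the product lie relative to the reactant? The two minima are separated by a reaction energy in electronic energy between the minima at the two ends of the path at ωB97M-V/def2-TZVP//B3LYP-D3(BJ)/def2-SVP in the gas phase that comes to 42.8 kcal/mol. How high is the top of the path? The computed climb is a 96.7 kcal/mol barrier in electronic energy above the minimum at the reactant end of the path at ωB97M-V/def2-TZVP//B3LYP-D3(BJ)/def2-SVP in the gas phase. The blind forecast of 65.0 kcal/mol for the barrier in electronic energy above the minimum at the reactant end of the path at ωB97M-V/def2-TZVP//B3LYP-D3(BJ)/def2-SVP in the gas phase was 31.7 kcal/mol too low.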